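Student: What exactly do we mean by the barrier of this step, and how high is it?

Let us begin with the drawing: `COc1ccc([C:8]#[N+:3][N-:6]C)cc1.C[C:7]#[CH:9]>>COc1ccc(-[c:8]2[n:3][n:6](C)[c:7](C)[cH:9]2)cc1`. On the left, C8 carries a methoxyphenyl ring, N3 carries no substituent and sits between C8 and N6, and N6 carries a methyl group. Formally, N3 bears the positive charge and N6 the negative one. In propyne, C7 carries the methyl group and C9 carries a hydrogen. The drawing asks for two new bonds: C8-C9 forms and N6-C7 forms. That closes a ring of five atoms, made up of C8, N3, N6, C7 and C9, and the methyl groups on N6 and C7 end up on neighbouring ring atoms. As drawn, from left to right, this step is a 1,3-dipolar cycloaddition of a nitrile imine to an alkyne.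

What could one foresee from these structures alone? The forecaster reasoned that the methoxyphenyl ring on C8 would spread out the dipole and steady the reactant. That should push the barrier up a little. Propyne was thought to be an unactivated alkyne. The forecaster expected a barrier larger than for electron-poor alkynes. For the overall energy, the forecaster reasoned that two strong sigma bonds and an aromatic ring would replace a triple bond and the cumulated dipole. That exchange should make the step run downhill.

Now to your definition. One saddle point can be quoted as several numbers, all of them correct. What follows is electronic energy at ωB97M-V/def2-TZVP on geometries from B3LYP-D3(BJ)/def2-SVP in the gas phase, with each barrier counted from the complex of the two partners, wherever nothing else is named. With that settled, the calculation gives a barrier of 11.7 kcal/mol in electronic energy above the complex of the two partners at ωB97M-V/def2-TZVP//B3LYP-D3(BJ)/def2-SVP in the gas phase. On that climb, the blind forecast of 13.0 kcal/mol for the barrier in electronic energy above the complex of the two partners at ωB97M-V/def2-TZVP//B3LYP-D3(BJ)/def2-SVP in the gas phase turned out 1.3 kcal/mol too high, which counts as a hit.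

That figure belongs to one method, so let us keep the geometries and change the method alone. Keeping the structures of the saddle point and of the minima on both sides as B3LYP-D3(BJ)/def2-SVP gave them, the barrier in electronic energy above the complex of the two partners in the gas phase is 9.6 kcal/mol at B3LYP-D3(BJ)/def2-SVP, 9.2 kcal/mol at PBE0-D3(BJ)/def2-SVP, 9.9 kcal/mol at PBE0-D3(BJ)/def2-TZVP and 11.7 kcal/mol at ωB97M-V/def2-TZVP. Start with the first comparison: going from B3LYP-D3(BJ)/def2-SVP to PBE0-D3(BJ)/def2-SVP//B3LYP-D3(BJ)/def2-SVP, in electronic energy in the gas phase, moves the barrier, counted from the complex of the two partners, by 0.4 kcal/mol: the two values count as about the same. From that same starting point, going from B3LYP-D3(BJ)/def2-SVP to PBE0-D3(BJ)/def2-TZVP//B3LYP-D3(BJ)/def2-SVP, in electronic energy in the gas phase, moves the barrier, counted from the complex of the two partners, by 0.3 kcal/mol: the two values count as about the same.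

Where does the step lead? The path ends with a reaction energy of -105.5 kcal/mol in electronic energy between the minima at the two ends of the path at B3LYP-D3(BJ)/def2-SVP in the gas phase. The calculation also reports a reaction energy of -108.8 kcal/mol in electronic energy between the minima at the two ends of the path at ωB97M-V/def2-TZVP//B3LYP-D3(BJ)/def2-SVP in the gas phase. The blind forecast of -76.0 kcal/mol for the reaction energy in electronic energy between the minima at the two ends of the path at ωB97M-V/def2-TZVP//B3LYP-D3(BJ)/def2-SVP in the gas phase turned out 32.8 kcal/mol too high.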